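At the saddle point of the step `C[N:7]=[N+:6]=[N-:5].C1COC(C[C:3]#[CH:9])O1>>C[n:7]1[n:6][n:5][c:3](CC2OCCO2)[cH:9]1`, the reacting atoms form a ring of five atoms: N7, N6, N5, C3 and C9. As drawn, from left to right, this step is a 1,3-dipolar cycloaddition of an azide to an alkyne. The structures show what each of these atoms brings to the step. In the azide `C[N:7]=[N+:6]=[N-:5]` the methyl group stands on N7, N6 is the middle nitrogen with the formal positive charge, and N5 is the terminal nitrogen with the formal negative charge. In the alkyne `[CH:9]#[C:3]CC1OCCO1` C9 is the terminal carbon and carries hydrogen, while C3 carries a methylene group that leads to a ring with two oxygen atoms. That ring stays as drawn. Reading across the arrow, N7-C9 forms and N5-C3 forms, so N7 ends up bonded to the carbon bearing hydrogen and N5 to the carbon bearing the side chain.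

The saddle point and the minima on both sides were optimised at B3LYP-D3(BJ)/def2-SVP. On those geometries, single points are then taken at B3LYP/def2-SVP, PBE0-D3(BJ)/def2-SVP and ωB97X-D/def2-SVP. What does going to each of these levels do to the barrier? How high is the barrier at each of them? What reaction energy does each one assign to the step?

What follows is electronic energy at B3LYP-D3(BJ)/def2-SVP in the gas phase, with each barrier counted from the separated molecules, wherever nothing else is named. Take the shifts one level at a time. In the calculation, from B3LYP-D3(BJ)/def2-SVP to B3LYP/def2-SVP//B3LYP-D3(BJ)/def2-SVP the barrier, counted from the separated molecules, rises by 4.1 kcal/mol; both barriers are in electronic energy in the gas phase. Next in the series, from B3LYP-D3(BJ)/def2-SVP to PBE0-D3(BJ)/def2-SVP//B3LYP-D3(BJ)/def2-SVP the barrier, counted from the separated molecules, moves by 0.3 kcal/mol: the two values count as about the same; both barriers are in electronic energy in the gas phase. Third of the three, from B3LYP-D3(BJ)/def2-SVP to ωB97X-D/def2-SVP//B3LYP-D3(BJ)/def2-SVP the barrier, counted from the separated molecules, rises by 3.9 kcal/mol; both barriers are in electronic energy in the gas phase.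

Now the barriers themselves, starting from the optimised structures. The optimised saddle point stands at a 15.0 kcal/mol barrier in electronic energy above the separated molecules at B3LYP-D3(BJ)/def2-SVP in the gas phase. The first single point places it at a 19.1 kcal/mol barrier in electronic energy above the separated molecules at B3LYP/def2-SVP//B3LYP-D3(BJ)/def2-SVP in the gas phase. The second gives a 14.7 kcal/mol barrier in electronic energy above the separated molecules at PBE0-D3(BJ)/def2-SVP//B3LYP-D3(BJ)/def2-SVP in the gas phase. The third gives an 18.9 kcal/mol barrier in electronic energy above the separated molecules at ωB97X-D/def2-SVP//B3LYP-D3(BJ)/def2-SVP in the gas phase.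

The step as a whole joins the azide and the alkyne into the drawn product, and each of the four levels assigns it an energy. With the optimised minima, the calculation reaches a reaction energy of -76.8 kcal/mol in electronic energy between the separate, relaxed molecules of the two sides at B3LYP-D3(BJ)/def2-SVP in the gas phase. The first single points give a reaction energy of -72.3 kcal/mol in electronic energy between the separate, relaxed molecules of the two sides at B3LYP/def2-SVP//B3LYP-D3(BJ)/def2-SVP in the gas phase. The second set comes out as a reaction energy of -86.3 kcal/mol in electronic energy between the separate, relaxed molecules of the two sides at PBE0-D3(BJ)/def2-SVP//B3LYP-D3(BJ)/def2-SVP in the gas phase. The third set closes the series with a reaction energy of -83.5 kcal/mol in electronic energy between the separate, relaxed molecules of the two sides at ωB97X-D/def2-SVP//B3LYP-D3(BJ)/def2-SVP in the gas phase. Outside that comparison, ωB97M-V/def2-TZVP, which benchmarks usually find more accurate, gives this step a barrier of 20.3 kcal/mol and a reaction energy of -76.7 kcal/mol on the same geometries.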